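How do I read this step from its structures, and what can I carry from it to a further one?

Start with what sits at the reacting atoms of `CC/[N:9]=[C:7](C)/[CH:4]=[C:1](/C)[O:3][C:2](C)=O`. O3 bears an acetyl group through its carbonyl carbon C2, and N9 bears an ethyl group. These two heteroatoms are the ends of the five-atom chain O3, C1, C4, C7, N9. The molecule is an enol ester at its oxygen end and an imine at its nitrogen end. Methyl groups stand on C1 and C7, and C4 carries one hydrogen. The product side is `CC[N:9](/[C:7](C)=[CH:4]\[C:1](C)=[O:3])[C:2](C)=O`, an isomer of the reactant, with an enamide at its nitrogen end and a ketone at its oxygen end.

As drawn, from left to right, this step is a 1,5-shift of an acyl group from oxygen to nitrogen.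

Now read the changes along the chain. The new bond is N9-C2, and the bond that is lost is O3-C2. N9-C7 drops to a single bond, and C7-C4 rises to a double bond. C4-C1 drops to a single bond, and C1-O3 rises to a double bond. O3 is an ester oxygen on the left and a ketone oxygen on the right, with C1 as its carbonyl carbon. N9 is an imine nitrogen on the left and an amide nitrogen on the right, with C2 as its carbonyl carbon.

For both reaction energies the reactant side's energy is taken off the product side's: a difference between the reactant and the product, each at its lowest located minimum; in this class one molecule becomes another; the geometries, the harmonic frequencies and the energies all come from one level, B3LYP-D3(BJ)/def2-SVP in the gas phase; 298.15 K, every species an ideal gas at 1 atm.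

This step has an electronic reaction energy of -11.5 kcal/mol; in free energy it stands at -10.0 kcal/mol: a correction of +1.5 kcal/mol.

By itself the entropy term is +0.9 kcal/mol: no molecule is gained or lost, so little free motion is traded for vibration or back; the remaining +0.6 kcal/mol of the correction comes from zero-point energy and thermal enthalpy.

Class aside, over 14,077 computed steps in which one molecule becomes another, none larger than 26 non-hydrogen atoms, around a median of 0.0 kcal/mol, four in five of the corrections lie from -1.7 kcal/mol to +2.8 kcal/mol; so a step of no known class is estimated by its electronic reaction energy unchanged, with 2.8 kcal/mol as the margin.

In this class by itself 156 steps are counted: a median correction of +1.4 kcal/mol, with four in five from +0.5 kcal/mol to +2.4 kcal/mol; the step told here stands inside that range.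

To estimate the reaction energy in free energy of a further step of this class, add 1.4 kcal/mol to its electronic reaction energy and allow 1.0 kcal/mol (how far that range reaches from its median); a margin here is on the correction alone, not on the reaction energy's own accuracy.

Here the rule by the count of molecules leaves -11.5 kcal/mol as it stands, and the calculation gives -10.0 kcal/mol: a gap of 1.5 kcal/mol, inside that rule's margin of 2.8 kcal/mol.

By the class's median, -11.5 kcal/mol plus 1.4 kcal/mol, the estimate for this step is -10.1 kcal/mol: a gap of 0.1 kcal/mol to the computed -10.0 kcal/mol, inside the class's margin of 1.0 kcal/mol; on this step the class's rule is the closer of the two.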